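`COC[C:8](=[CH2:9])[CH2:7][O:2][C:5](SC)=[S:4]>>COC[C:8]([CH2:9][S:4][C:5](SC)=[O:2])=[CH2:7]`

`COc1ccc([C:8](=[CH2:9])[CH2:7][O:2][C:5](SC)=[S:4])cc1>>COc1ccc([C:8]([CH2:9][S:4][C:5](SC)=[O:2])=[CH2:7])cc1`

Read from left to right, both reactions drawn here are of one class: each is a [3,3] rearrangement of an O-allylic thiono compound to the S-allylic thiolo compound, drawn as one step.

One swap separates the two structures: C8 carries a methoxymethyl group in the methoxymethyl member and a 4-methoxyphenyl group in the 4-methoxyphenyl member. Everything else is shared, so one description does for both. Each reactant is a thiono compound. C5 bears a methylthio group, a double bond to S4 and a single bond to O2. O2 is joined to the methylene carbon C7, C7 to C8, and C8 has a double bond to the terminal methylene carbon C9. That makes S4, C5, O2, C7, C8 and C9 the six reacting atoms, a chain with S4 and C9 at its ends.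

In both reactions, S4-C9 forms and O2-C7 breaks. The drawn double bonds shift as well: S4-C5 drops to a single bond while C5-O2 rises to a double bond, and C8-C9 drops to a single bond while C7-C8 rises to a double bond.

Note the position of the varied group: C8 is the middle carbon of the allyl unit, with no bond made or broken at it, and it is next to both C7 and C9. The methoxymethyl group is attached through its methylene carbon, which carries the methoxy oxygen. The 4-methoxyphenyl group is attached through a benzene ring carbon, with the methoxy group on the ring carbon opposite.

Each product is a thiolo compound: a carbonyl at C5 carrying two sulfurs, S4 and the methylthio sulfur, with S4 joined to C9 and C7 now the terminal methylene.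

For either member a barrier is the height above the reactant at its lowest located minimum; the kind of energy and the level stay the same throughout: electronic energy, at B3LYP-D3(BJ)/def2-SVP; at 1.0 kcal/mol or less a gap counts as too close to call; no structure is optimised anew in the solvent model: the geometries are the gas-phase ones. The members are compared by their boat transition states, and the chair ones are left out.

In the gas phase the barrier is 26.7 kcal/mol for the methoxymethyl member and 24.3 kcal/mol for the 4-methoxyphenyl member: the 4-methoxyphenyl member has the lower one, by 2.4 kcal/mol.

For the methoxymethyl member the barrier in a conductor-like polarizable continuum model of acetonitrile is 25.1 kcal/mol, for the 4-methoxyphenyl member it is 23.1 kcal/mol, a gap of 2.0 kcal/mol with the 4-methoxyphenyl member as the lower.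

The methoxymethyl member's barrier moves by -1.6 kcal/mol from the gas phase to the conductor-like model of acetonitrile, the 4-methoxyphenyl member's by -1.2 kcal/mol; the gap between the two, counted as the 4-methoxyphenyl member's barrier less the methoxymethyl member's, changes from -2.4 kcal/mol to -2.0 kcal/mol, by 0.4 kcal/mol.

Across 143 counted pairs of 121 reactions in this class, a barrier's move has a median size of 1.6 kcal/mol, a gap's move one of 0.5 kcal/mol, and eight of ten gaps move by no more than 1.3 kcal/mol; where the gap is called in the gas phase, in 79 pairs, the order holds in the conductor-like model of acetonitrile in 53, turns in none and is too close to call in 26; this pair is among those counted.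

As for a further pair of this class, what the gap is in the gas phase serves as the estimate in the conductor-like model of acetonitrile, and 1.3 kcal/mol is what eight of ten keep within; the barriers themselves move at least twice as far: 1.6 kcal/mol in the median against 0.5 kcal/mol; the 1.3 kcal/mol comes from the spread of the gaps' moves and holds nothing of the error of the continuum model.

Worked on this pair: a move of 0.4 kcal/mol, within the 1.3 kcal/mol that eight of ten keep; the 4-methoxyphenyl member has the lower barrier in the gas phase and in the conductor-like model of acetonitrile alike: the order holds.

How often such an estimate holds was counted on some computed cases of the class; for further cases it may hold less often.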